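The bonds to be broken in `C[C:1]1=[C:7](c2ccc(F)cc2)[N:5](C)[C:4](=[O:3])[C:9]1=O>>C[C:1](/[C:7](c1ccc(F)cc1)=[N:5]/C)=[C:9]=O.[C-:4]#[O+:3]` are N5-C4 and C4-C9, both of them at C4. The step drawn here, read from left to right, is a loss of carbon monoxide from a pyrrole-2,3-dione to an imidoylketene. The reactant holds a five-membered ring of C1, C7, N5, C4 and C9, with N5 as its one nitrogen atom. C1 carries a methyl group and is joined by a double bond to C7, which carries a phenyl ring with fluorine in the para position. N5 carries a second methyl group and stands between C7 and C4. C4 is an amide carbonyl carbon, doubly bonded to O3. C9 is a ketone carbon with its own oxygen, and it joins C4 to C1, so the two carbonyl groups stand side by side in the ring. The methyl groups and the fluorophenyl group stay on the same atoms on both sides of the drawing. The product side shows no bond between two atoms that were unbonded in the reactant, and the remaining four changes are changes of order. N5-C7 rises to a double bond, which makes an imine. C9-C1 rises to a double bond, which gives the ketene unit, with C9 keeping its oxygen. C1-C7 drops to a single bond, and it alone joins the imine to the ketene in the open chain. C4 and O3 depart as carbon monoxide, drawn with a triple bond between them, a formal negative charge on C4 and a formal positive charge on O3. Gas phase, electronic energies, barriers from the reactant at its lowest located minimum; the geometries come from B3LYP-D3(BJ)/def2-SVP. At M06-2X/def2-TZVP this step's barrier is 48.0 kcal/mol, at ωB97M-V/def2-TZVP 47.8 kcal/mol: a move by -0.2 kcal/mol. The 84 steps of its class computed alike show +0.1 kcal/mol in the median for that change, eight of ten between -0.3 kcal/mol and +0.5 kcal/mol: this step lies inside that span. The class's median move, +0.1 kcal/mol, is small: what counts on a next step of this class computed alike is the allowance: the barrier at M06-2X/def2-TZVP with the median added came within 0.4 kcal/mol of the barrier at ωB97M-V/def2-TZVP in eight of ten or more of these steps. For this step too the sum came within the allowance: 48.1 kcal/mol, 0.3 kcal/mol from its barrier at ωB97M-V/def2-TZVP.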